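A: The bonds, as read off `COC(=O)c1ccc([C:6]2=[CH:2][C:3](=[O:4])[C:8](=[O:5])[N:9]2C)cc1>>COC(=O)c1ccc(/[C:6]([CH:2]=[C:3]=[O:4])=[N:9]\C)cc1.[C-:8]#[O+:5]`: N9-C8 and C8-C3 break, and no new bond forms between atoms that were apart.

B: That takes C8 out of the ring, then. What does the ring hold as drawn?

A: It is five-membered: C6, C2, C3, C8 and N9, with the methyl group on N9, the hydrogen on C2, and on C6 the aryl ring that carries the ester group para.

B: So the two breaks are the two ring bonds of one atom?

A: Yes, C8, the ring atom that carries O5. C8 keeps O5 and nothing else. It leaves as carbon monoxide, and C8-O5 rises to a triple bond, drawn with the negative charge on carbon and the positive charge on oxygen.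

B: What becomes of N9, now one neighbour short?

A: N9 keeps the methyl group and C6, and N9-C6 rises to a double bond: an imine. C6 still carries the aryl ring, and C2-C6 drops to a single bond.

B: And C3?

A: C3 keeps O4 and C2. C3-C2 rises to a double bond, and C3-O4 is drawn double on both sides of the arrow. C2, C3 and O4 make a ketene.

B: One ring gives two molecules, then, and the ester group and the aryl ring take part in none of these changes. What does the opening cost?

A: Energies are electronic, at B3LYP-D3(BJ)/def2-SVP; the barrier is counted from the minimum at the reactant end of the path; each number in a solvent rests on single points at the gas-phase geometries and is set against the gas phase; 0.5 kcal/mol or less counts as about the same. The calculation finds a barrier of 45.2 kcal/mol in the gas phase for this opening.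

B: For acetonitrile, the conductor-like model raises the barrier by 5.2 kcal/mol; SMD raises it by 6.9 kcal/mol.

A: For toluene, the conductor-like model raises the barrier by 2.8 kcal/mol; SMD raises it by 4.5 kcal/mol.

B: Of the two solvents in the conductor-like model, acetonitrile gives the higher barrier, by 2.4 kcal/mol.

A: By charge is meant the IAO charge. The labelled atoms are C2, C3, C6, C8 and N9 of the ring as drawn, with O4 on C3 and O5 on C8: N9-C8 and C8-C3 break, N9-C6 and C3-C2 rise to double bonds, C2-C6 drops to a single bond, C8-O5 rises to a triple bond, and C3-O4 is drawn double on both sides.

B: The labelled atoms bear 0.12 e less charge, whatever its sign, at the transition state than at the reactant end of the path.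

A: Of every 100 steps computed alike whose labelled atoms bear over 0.10 e less charge, signs aside, at the transition state, acetonitrile in the conductor-like model lowers the barrier in 31, leaves it about the same in 35 and raises it in 34: this step is one of the 34 with the higher barrier; in SMD acetonitrile raises this step's barrier.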